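Here is the step as drawn; read it for what stands on and next to the reacting atoms: `CN1[CH2:8][C:3](c2ccc(Cl)cc2)=[C:9](C)[CH2:5]1>>Cn1[cH:8][c:3](-c2ccc(Cl)cc2)[c:9](C)[cH:5]1.[H][H]`. The step drawn here, read from left to right, is a loss of dihydrogen from a five-membered ring (a 1,4-elimination across the ring). Now take the reactant, `C[C:9]1=[C:3](c2ccc(Cl)cc2)[CH2:8]N(C)[CH2:5]1`, a five-membered ring of four carbons and one nitrogen. What sits at the two ring carbons that lose hydrogen? C8 and C5 are methylene carbons, each with two hydrogens, and each is bonded to the ring nitrogen, which carries a methyl group. H8 stands on C8 and H5 stands on C5; the other hydrogen on each of these carbons stays where it is. What lies next to them? C8 is joined to C3, and C5 is joined to C9. C3 and C9 are the two ends of the one ring double bond of the reactant. C3 carries a para-chlorophenyl group and C9 carries a methyl group, so the two sides of the ring differ: C8 has the aryl-bearing carbon beside it, and C5 has the methyl-bearing carbon. Which bonds change? Two bonds break, H8-C8 and C5-H5, and one bond forms, H8-H5, which joins the two hydrogens into `[H][H]`. Within the ring, C3-C9 drops to a single bond, C8-C3 rises to a double bond, and C9-C5 rises to a double bond. And the ring nitrogen? As drawn, it keeps its two ring bonds and its methyl group. What is new in `C[c:9]1[cH:5]n(C)[cH:8][c:3]1-c1ccc(Cl)cc1`? C8 and C5 now each bear a single hydrogen, and the same five ring atoms hold two double bonds. The geometries come from B3LYP-D3(BJ)/def2-SVP; the barriers, electronic energies in the gas phase, count from the reactant at its lowest located minimum. +0.8 kcal/mol: by so much this step's barrier moves from B3LYP-D3(BJ)/def2-SVP, 45.7 kcal/mol, to B3LYP-D3(BJ)/def2-TZVP, 46.5 kcal/mol. The class's own record, 149 steps computed alike: a median move of +0.9 kcal/mol, eight of ten from +0.3 kcal/mol to +1.7 kcal/mol: this step lies inside that span. Add the class's median to a barrier at B3LYP-D3(BJ)/def2-SVP: in eight of ten or more of these steps the sum lay within 0.8 kcal/mol of the barrier at B3LYP-D3(BJ)/def2-TZVP; on a next step of the class allow for as much. Held against this step: the sum, 46.6 kcal/mol, lies 0.1 kcal/mol from the barrier at B3LYP-D3(BJ)/def2-TZVP, 46.5 kcal/mol: inside the allowance.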